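Let us put the step on the board, `FC(F)(F)c1cccc([C:2]#[N+:1][N-:8][C:4](c2ccccc2)=[O:7])c1>>FC(F)(F)c1cccc(-[c:2]2[o:7][c:4](-c3ccccc3)[n:8][n:1]2)c1`, and begin with the bonds that have to be made and broken. One new bond is drawn: C2-O7 forms. Nothing in the chain is cut, and every atom on the left stays in the molecule on the right. Three other bonds change as drawn: C4-O7 drops to a single bond, N8-C4 rises to a double bond, and C2-N1 drops to a double bond.

Now let us read the left-hand structure slowly. C2 carries a phenyl ring with a trifluoromethyl group in the meta position, and C4 carries a plain phenyl ring. N1 has the formal plus charge and N8 the formal minus charge. The chain runs from C2 through N1, N8 and C4 to O7, so joining its two ends closes a ring of five atoms.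

The step drawn here, read from left to right, is a ring closure of an N-acyl nitrile imine to a 1,3,4-oxadiazole.

The saddle point and the minima on both sides are optimised at B3LYP-D3(BJ)/def2-SVP, and every other level we write up here is a single point on those structures. That leaves us two open questions. How high is the saddle point above the open chain, and how much energy separates the two sides? And how far do those numbers differ from one level to the next?

Energies are given in electronic energy at B3LYP-D3(BJ)/def2-SVP in the gas phase, unless something else is named, and a barrier is counted from the reactant at its lowest located minimum. For this step the calculation gives a barrier in electronic energy above the reactant at its lowest located minimum at B3LYP-D3(BJ)/def2-SVP in the gas phase that comes to 6.3 kcal/mol. Across the whole step we have a reaction energy of -33.2 kcal/mol in electronic energy between the separate, relaxed molecules of the two sides at B3LYP-D3(BJ)/def2-SVP in the gas phase.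

Let us change the basis set alone and take B3LYP-D3(BJ)/def2-TZVP. Here we find a barrier in electronic energy above the reactant at its lowest located minimum at B3LYP-D3(BJ)/def2-TZVP//B3LYP-D3(BJ)/def2-SVP in the gas phase that comes to 6.2 kcal/mol. The two sides are separated by a reaction energy of -32.4 kcal/mol in electronic energy between the separate, relaxed molecules of the two sides at B3LYP-D3(BJ)/def2-TZVP//B3LYP-D3(BJ)/def2-SVP in the gas phase. Against the geometry's own level, going from B3LYP-D3(BJ)/def2-SVP to B3LYP-D3(BJ)/def2-TZVP//B3LYP-D3(BJ)/def2-SVP, in electronic energy in the gas phase, moves the barrier, counted from the reactant at its lowest located minimum, by 0.1 kcal/mol, which counts as about the same.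

Two names remain on the board, and each brings another functional and another basis set. We take M06-2X/6-31G(d) next. The saddle point stands at a barrier in electronic energy above the reactant at its lowest located minimum at M06-2X/6-31G(d)//B3LYP-D3(BJ)/def2-SVP in the gas phase that comes to 6.8 kcal/mol, and the step as a whole comes out as a reaction energy of -42.5 kcal/mol in electronic energy between the separate, relaxed molecules of the two sides at M06-2X/6-31G(d)//B3LYP-D3(BJ)/def2-SVP in the gas phase. Set beside our starting level, going from B3LYP-D3(BJ)/def2-SVP to M06-2X/6-31G(d)//B3LYP-D3(BJ)/def2-SVP, in electronic energy in the gas phase, moves the barrier, counted from the reactant at its lowest located minimum, by 0.5 kcal/mol, which counts as about the same.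

Then comes ωB97X-D/6-311+G(d,p), on the same structures once more. Its single point yields a barrier in electronic energy above the reactant at its lowest located minimum at ωB97X-D/6-311+G(d,p)//B3LYP-D3(BJ)/def2-SVP in the gas phase that comes to 6.4 kcal/mol. For the two sides we write down a reaction energy of -38.3 kcal/mol in electronic energy between the separate, relaxed molecules of the two sides at ωB97X-D/6-311+G(d,p)//B3LYP-D3(BJ)/def2-SVP in the gas phase. Finally, going from B3LYP-D3(BJ)/def2-SVP to ωB97X-D/6-311+G(d,p)//B3LYP-D3(BJ)/def2-SVP, in electronic energy in the gas phase, moves the barrier, counted from the reactant at its lowest located minimum, by 0.1 kcal/mol, which counts as about the same.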